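Bonds to make and break, labels on: `FC(F)/[CH:2]=[CH:6]/[CH:5]=[CH:7]/CCCC[CH:4]=[CH2:9]>>FC(F)[C@@H:2]1[CH2:9][C@H:4]2CCCC[C@@H:7]2[CH:5]=[CH:6]1`. As drawn, from left to right, this step is an intramolecular Diels-Alder reaction. Two new bonds on the product side: C7-C4 forms and C2-C9 forms. No pair of bonded atoms comes apart completely. The changes elsewhere are all in the drawn double bonds: C6-C2 drops to a single bond, C7-C5 drops to a single bond, and C4-C9 drops to a single bond. C5-C6 rises to a double bond.

Left side: one open chain with no ring. Along it come a difluoromethyl group, the conjugated diene in the atom order C2, C6, C5, C7, a tether of four methylene carbons, and a terminal alkene with C4 as its inner carbon and C9 as its outer one. Both diene double bonds are drawn with their chain substituents on opposite sides.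

Right side: still one molecule, now a bicyclic alkene with two six-membered rings sharing one bond. The shared bond is C7-C4. The four tether carbons belong to the saturated ring, and the other ring runs C2, C9, C4, C7, C5, C6.

At the reacting atoms, C2 carries the difluoromethyl group, C7 and C4 carry the two ends of the tether, and C9 is an unsubstituted methylene end. The product is drawn with defined stereocentres at C2, C4 and C7.

Both reaction energies are taken between the reactant and the product, each at its lowest located minimum, the reactant side's energy being taken off the product side's; the class is one in which one molecule becomes another; energies, geometries and harmonic frequencies alike come from B3LYP-D3(BJ)/def2-SVP, gas phase; 298.15 K, every species an ideal gas at 1 atm. This step has an electronic reaction energy of -43.3 kcal/mol; in free energy it stands at -33.5 kcal/mol: a correction of +9.8 kcal/mol. Zero-point energy and thermal enthalpy give +2.7 kcal/mol of the correction, the entropy term +7.1 kcal/mol. Across all classes, over 14,077 computed steps in which one molecule becomes another (none larger than 26 non-hydrogen atoms), 0.0 kcal/mol is the median correction, and from -1.7 kcal/mol to +2.8 kcal/mol lie four in five; for a step whose class is not counted, that gives: the electronic reaction energy as it stands, margin 2.8 kcal/mol. In this class by itself 360 steps are counted: a median correction of +7.5 kcal/mol, with four in five from +6.3 kcal/mol to +9.1 kcal/mol; this step's own correction lies over that range. The reaction energy in free energy of a further step of this class is estimated by its electronic reaction energy plus 7.5 kcal/mol, the margin being 1.6 kcal/mol, that range's farthest reach from its median; neither margin says how accurate a reaction energy is at this level: each measures the spread of the correction. Worked on this step, the rule by the count of molecules keeps -43.3 kcal/mol; computed: -33.5 kcal/mol; 9.8 kcal/mol apart, outside the count's margin of 2.8 kcal/mol. The class's rule on this step: -43.3 kcal/mol plus 7.5 kcal/mol gives -35.8 kcal/mol, 2.3 kcal/mol from the computed -33.5 kcal/mol, outside the class's margin of 1.6 kcal/mol; of the two the class's rule lands nearer.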